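Which bonds change in the step `O=[CH:3][O:2][CH2:6][CH:9]=O>>[O:2]=[CH2:6].O=[CH:3][CH:9]=O`, and how high is its barrier? The groups on the reacting atoms stand in the drawing: C3 is a formyl carbon, bearing a carbonyl oxygen and one hydrogen, and it is joined to the ester oxygen O2; C9 is an aldehyde carbon, bearing its own carbonyl oxygen and one hydrogen, and it is joined to the methylene carbon C6, which stands between O2 and C9. Sorted by what happens to the bonds, this step stands with steps that start from one molecule, from two public data sets, recomputed at one level, in which likewise a carbon-carbon bond forms, a carbon-carbon bond breaks, a carbon-oxygen bond breaks and a carbon-oxygen single bond becomes a double bond. For the class it counts which bonds change and which of them share an atom, nothing else in the molecule; no member has more than 10 non-hydrogen atoms. The reactant is a single neutral molecule, the formate ester of glycolaldehyde: an open chain of C3, O2, C6 and C9 with a carbonyl oxygen at each end. C3 has no carbon neighbour in this structure, and C6 is the one carbon neighbour of C9. C3-O2 breaks and C6-C9 breaks. C6-O2 rises to a double bond, and formaldehyde results, with O2 as its carbonyl oxygen and two hydrogens on C6. C3-C9 forms, as a new bond between the two carbonyl carbons, and glyoxal results, with an aldehyde group at each end of a two-carbon chain. At the saddle point the reacting atoms C3, O2, C6 and C9 form a ring of four atoms. Both barriers count from the minimum at the reactant end of the path, at B3LYP-D3(BJ)/def2-SVP, with geometries and harmonic frequencies of that level, as an ideal gas at 298.15 K and 1 atm; in this class one molecule passes through the saddle point. To reach a free energy of activation the electronic barrier is corrected for zero-point energy, for thermal enthalpy and, through minus the temperature times its change, for entropy. In free energy the barrier of this step reads 84.7 kcal/mol, in electronic energy 88.0 kcal/mol: they differ by the correction, -3.3 kcal/mol. -2.6 kcal/mol is the median correction over 101 of the class's steps, and -4.7 kcal/mol to -1.3 kcal/mol holds four in five of them; the step told here lies inside that range. On a further step of the class take 2.6 kcal/mol off the electronic barrier and keep a margin of 2.1 kcal/mol: that held in at least four of five counted steps. 88.0 kcal/mol less 2.6 kcal/mol leaves 85.4 kcal/mol; computed: 84.7 kcal/mol; the gap, 0.7 kcal/mol, lies inside the margin.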